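A: On seeing `N[C@H:8]1[CH2:7][O:5][C@H:4]1O>>N/[CH:8]=[CH:4]\O.[O:5]=[CH2:7]`, the forecaster thought of a cycloreversion, a four-membered ring falling into two fragments.

B: Read me the drawing before the reasoning. What sits where?

A: The ring holds C4, C8, C7 and O5. C4 carries the hydroxy group and is bonded to O5, C8 carries the amino group, and C7 is the methylene end joined to C8 and O5. The bonds C4-O5 and C8-C7 break, while C4-C8 rises to a double bond and C7-O5 rises to a double bond.

B: Did the forecaster picture both ring bonds going evenly?

A: The forecaster judged that a fully even fragmentation would be electronically unfavourable. It reasoned that stretching C4-O5 would build an oxocarbenium-like centre at C4, with the hydroxy lone pair helping there. It thought that leading with C8-C7 would put negative charge on C7 with nothing good to stabilise it.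

B: What did that mean for the two lengths?

A: C4-O5 was expected to be quite long at the transition state, and C8-C7 was expected to be only moderately stretched.

B: And the energy?

A: The forecaster expected the cost of cleaving a carbon-oxygen and a carbon-carbon bond through a charge-separated geometry to outweigh what the opening ring gives back. It reasoned that the groups on both carbons would reduce that cost compared with an unsubstituted ring.

B: Where on the path should the saddle point sit, then?

A: With one bond nearly gone and the other partly broken, the transition state should sit roughly midway.

B: Now the calculation, geometry to begin with. What happens to the carbon-carbon ring bond?

A: The optimised structures have C8-C7 at 1.54 Å at the reactant end of the path, then C8-C7 at 1.74 Å at the transition state. The forecast of 1.95 Å for C8-C7 is 0.21 Å longer than the calculated value.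

B: And the carbon-oxygen ring bond?

A: Here the computed path runs from C4-O5 at 1.42 Å at the reactant end of the path to C4-O5 at 2.31 Å at the transition state. The forecast of 2.25 Å for C4-O5 is 0.06 Å shorter than the calculated value and counts as a hit.

B: Lengths are one measure. How far have the bonds come electronically?

A: For that, by bond order is meant the Wiberg bond order in the IAO basis, by charge the IAO charge, at B3LYP-D3(BJ)/def2-SVP. The saddle point shows a bond order of 0.65 for C8-C7 at the transition state and a bond order of 0.27 for C4-O5.

B: What about the two bonds on their way to double bonds?

A: There the calculation has a bond order of 1.14 for C4-C8 and a bond order of 1.30 for C7-O5.

B: Put the breaking bonds on a scale for me.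

A: C8-C7 has made 33% of its change in bond order, and C4-O5 has made 72% of its change in bond order. The two breaking bonds have made 53% of their change in bond order on average. The computed structure also carries a synchronicity of 0.63 at the transition state.

B: So what is the look of the transition state?

A: Concerning its position, the blind forecast that the transition state would be central holds: the transition state is central. The path runs in one stage.

B: That leaves the energies. What are they counted against?

A: As a convention, unless something else is named, an energy here is an electronic energy at ωB97M-V/def2-TZVP on geometries from B3LYP-D3(BJ)/def2-SVP in the gas phase, and a barrier is counted from the minimum at the reactant end of the path. The step as a whole comes to a reaction energy of 10.9 kcal/mol in electronic energy between the minima at the two ends of the path at ωB97M-V/def2-TZVP//B3LYP-D3(BJ)/def2-SVP in the gas phase.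

B: How high is the climb?

A: The path carries a barrier of 63.5 kcal/mol in electronic energy above the minimum at the reactant end of the path at ωB97M-V/def2-TZVP//B3LYP-D3(BJ)/def2-SVP in the gas phase. The blind forecast of 43.0 kcal/mol for the barrier in electronic energy above the minimum at the reactant end of the path at ωB97M-V/def2-TZVP//B3LYP-D3(BJ)/def2-SVP in the gas phase lies 20.5 kcal/mol under the calculated value.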